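What margin do I keep on the barrier of a further step like this one? Let us begin with the groups that the drawing puts on the reacting atoms, in `N[C:5](=O)[NH:8]/[C:7](O)=[CH:3]/O>>[H]/[N:8]=[C:7](/O)[CH:3](O)[C:5](N)=O`: C5 carries a carbonyl oxygen and an amino group, N8 carries one hydrogen and joins C5 to C7, C7 carries a hydroxyl group, and C3 carries a hydroxyl group and one hydrogen. This step is classed by the bonds that change in it: a carbon-carbon bond forms, a carbon-nitrogen bond breaks, a carbon-nitrogen single bond becomes a double bond and a carbon-carbon double bond becomes a single bond; the other members are steps that start from one molecule, taken from two public data sets and computed anew, that share this pattern. In the steps of one class the same bonds change and the same ones share an atom; the members have at most 10 non-hydrogen atoms.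

The reactant is one open-chain molecule, a urea with its substituted nitrogen N8 on a carbon-carbon double bond, C7-C3. C3 is the terminal carbon of this chain, and it has no bond to C5 in the reactant. C5-C3 forms and N8-C5 breaks in the same step. N8-C7 rises to a double bond, and C7-C3 drops to a single bond. At the saddle point the reacting atoms C5, N8, C7 and C3 form a ring of four atoms. The product is an open-chain molecule with a chain of three carbons, C7, C3 and C5. Its new features are an imine at one end, where N8 bears its hydrogen and C7 its hydroxyl group, and a primary amide at the other, where C5 is bonded to C3; C3 is now a saturated carbon between them, bearing its hydroxyl group and its hydrogen.

One level throughout, B3LYP-D3(BJ)/def2-SVP, geometries and harmonic frequencies included; 298.15 K, an ideal gas at 1 atm; in this class one molecule passes through the saddle point; each barrier is taken from the minimum at the reactant end of the path. Zero-point energy, thermal enthalpy and entropy all change on the way up; the first two changes, and minus the temperature times the third, make the electronic barrier a free energy of activation. In electronic energy the barrier is 71.2 kcal/mol, in free energy 69.7 kcal/mol: this step's correction comes to -1.5 kcal/mol. Among 194 steps of this class the correction runs from -3.4 kcal/mol to -0.6 kcal/mol in four cases of five, with -1.7 kcal/mol as its median; the step told here lies inside that range. For a further step of the class: its electronic barrier less 1.7 kcal/mol, margin 1.7 kcal/mol: enough in at least four of five counted steps. Here: 69.5 kcal/mol with the median correction, 69.7 kcal/mol by the calculation: 0.2 kcal/mol apart, inside the margin.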